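Notes for later. Reactant end of the path: two separate molecules, the diazo compound `COC(=O)C(=[N+]=[N-])C(=O)OC` and the alkyne `C#CC1OCCO1`, every bond still as drawn on the left of the arrow. With labels on the reacting atoms, the whole step reads `COC(=O)[C:7](C(=O)OC)=[N+:4]=[N-:9].C1COC([C:1]#[CH:8])O1>>COC(=O)[C:7]1(C(=O)OC)[N:4]=[N:9][C:1](C2OCCO2)=[CH:8]1`. The step drawn here, read from left to right, is a 1,3-dipolar cycloaddition of a diazo compound to an alkyne.

Walk through the left side. C7 is the diazo carbon and carries two ester groups. It is double-bonded to N4, N4 is double-bonded to N9, and the formal charges sit on those two nitrogens, plus on N4, minus on N9. In the alkyne, C1 and C8 share the triple bond. C8 carries one hydrogen. C1 carries a five-membered ring with two oxygens in it, attached through the ring carbon that stands between those oxygens. That ring comes through unchanged on the right of the arrow.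

Now the right side. C7-C8 forms and N9-C1 forms, so two new bonds join the molecules. The new ring runs C7, N4, N9, C1, C8 and has five atoms. C7 now has four single bonds: two to the ester groups, one to N4, one to C8. C7-N4 drops to a single bond. C8-C1 goes from triple to double as drawn. N4-N9 is drawn double on both sides, and the formal charges are gone from the nitrogens.

Conventions for these notes: unless the sentence names something else, read every energy as electronic energy at B3LYP-D3(BJ)/def2-SVP in the gas phase and every barrier as measured from the complex of the two partners. Also, by bond order is meant the Wiberg bond order in the IAO basis, by charge the IAO charge. The path has a single stage.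

Where does the transition state lie? The transition state is reached at 37% of the stretch of the path in which the bonds change. The pairs to look at are C7 with C8 and N9 with C1: 37% of the way along the stretch of the path in which the bonds change, the electronic energy at B3LYP-D3(BJ)/def2-SVP in the gas phase lies 26.0 kcal/mol above the complex of the two partners; C7-C8 measures 2.19 Å (bond order 0.31), N9-C1 measures 2.17 Å (0.31).

How high is the climb? The saddle point gives a barrier that comes to 26.0 kcal/mol in electronic energy above the complex of the two partners at B3LYP-D3(BJ)/def2-SVP in the gas phase. Right beside it stands a barrier that comes to 27.2 kcal/mol in electronic energy above the complex of the two partners at ωB97M-V/def2-TZVP//B3LYP-D3(BJ)/def2-SVP in the gas phase.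

How early or late is the transition state? Early or late is judged here by the bond orders: on average the two forming bonds have come 30% of their way at the transition state (early under 40%, late over 60%), which makes it early; the place on the way, in per cent of the stretch, is a second measure.

Then C7-C8 and N9-C1 once more: 97% of the way along the stretch of the path in which the bonds change, the electronic energy at B3LYP-D3(BJ)/def2-SVP in the gas phase lies 16.0 kcal/mol below the complex of the two partners; C7-C8 measures 1.57 Å (bond order 0.95), N9-C1 measures 1.55 Å (0.99).

The path goes on beyond the point at 97% of that stretch: the energy there is still 15.9 kcal/mol above the minimum at the product end of the path. The calculation finds a reaction energy of -31.9 kcal/mol in electronic energy between the minima at the two ends of the path at B3LYP-D3(BJ)/def2-SVP in the gas phase.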